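How high is the barrier of the step `c1coc(-c2cccc[n:1]2)c1.C[C:8](=[O:9])[O:5][OH:4]>>c1coc(-c2cccc[n+:1]2[O-:4])c1.C[C:8]([OH:9])=[O:5]`, and what margin belongs on a further step of this class?

N1-O4 and H4-O9 have to be made, and O4-H4 and O4-O5 have to be broken. The step drawn here, read from left to right, is an oxidation of a pyridine at nitrogen to its N-oxide by a peracid. Take the two molecules in turn. The first, `c1ccc(-c2ccco2)[n:1]c1`, is a six-membered pyridine ring with N1 as its one nitrogen. N1 is bonded to two ring carbons and, as drawn, carries neither a hydrogen nor a charge. One of those two carbons bears a five-membered furan ring, which has one oxygen and is joined through the carbon next to that oxygen. The second molecule, `C[C:8](=[O:9])[O:5][OH:4]`, is the peracid. A methyl group stands on C8, and C8 also carries O9 by a double bond and O5 by a single bond. O5 is joined by a single bond to O4, and O4 bears H4. O4 is the one atom that changes molecule: it starts in the peracid and ends on the pyridine. In the product `[O-:4][n+:1]1ccccc1-c1ccco1`, N1 bears O4 by a single bond, with a formal plus charge on N1 and a formal minus charge on O4. The other product, `C[C:8](=[O:5])[OH:9]`, is acetic acid: O9 bears the former H4, C8-O9 drops to a single bond, and O5-C8 rises to a double bond. Each side of the arrow is neutral overall.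

In this class two molecules meet at the saddle point; its barriers here are measured from the separated molecules, at B3LYP-D3(BJ)/def2-SVP, on that level's own geometries and harmonic frequencies, each gas ideal at 1 atm, 298.15 K. To the electronic barrier are added the changes in zero-point energy and thermal enthalpy and the entropy term, which is minus the temperature times the change in entropy. This step's barrier: 10.1 kcal/mol in electronic energy, 20.9 kcal/mol in free energy; the correction is +10.8 kcal/mol. At the saddle point the two partners travel and tumble as one body; the free motion that is lost shows in the entropy term, +10.9 kcal/mol by itself. Over 58 counted steps of the class: a median correction of +10.2 kcal/mol, +9.7 kcal/mol to +12.4 kcal/mol for four in five; this step's correction lies inside that range. An estimate for a further step of the class: its electronic barrier and 10.2 kcal/mol on top, give or take 2.2 kcal/mol; at least four counted steps in five bear that out. 10.1 kcal/mol plus 10.2 kcal/mol makes 20.3 kcal/mol; computed: 20.9 kcal/mol; the gap, 0.6 kcal/mol, lies inside the margin. This step's electronic barrier is better taken from ωB97M-V/def2-TZVP, which on the same geometries gives 22.4 kcal/mol.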